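The diene `[CH2:9]=[CH:5]/[CH:3]=[CH:7]/OC(C)=O` carries an acetoxy group on its terminal carbon C7, while the other terminus, C9, is an unsubstituted methylene end. In the dienophile `[CH2:1]=[CH:2]C(N)=O` the primary amide group stands on C2, and C1 is a methylene end. The product `CC(=O)O[C@@H:7]1[CH:3]=[CH:5][CH2:9][C@H:2](C(N)=O)[CH2:1]1` is a cyclohexene. C9-C2 forms and C7-C1 forms; C9-C5, C3-C7 and C2-C1 each drop to a single bond, and C5-C3 rises to a double bond. The amide-bearing carbon is thus joined to the unsubstituted end of the diene, and the acetoxy-bearing carbon to the methylene end of the dienophile.

The forecaster reasoned that the acetoxy group enriches the far end of the diene and that the amide group withdraws density from the dienophile. The polar pairing would then join C9 to C1, and the forecaster judged the pairing at hand to be the mismatched one. It reasoned that the dienophile is only weakly activated and the diene moderately so, so the mismatch should push the barrier toward the top of its range. The forecaster argued that two pi bonds are traded for two sigma bonds, so the reaction energy should be strongly negative.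

Before any energy is quoted its convention has to be fixed: what follows is electronic energy at ωB97M-V/def2-TZVP on geometries from B3LYP-D3(BJ)/def2-SVP in the gas phase wherever nothing else is named, with each barrier counted from the separated molecules. For the endo saddle point, in which the reacting atoms form a ring of six atoms, the calculation finds a 16.4 kcal/mol barrier in electronic energy above the separated molecules at ωB97M-V/def2-TZVP//B3LYP-D3(BJ)/def2-SVP in the gas phase. On the height of the climb, the blind forecast of 19.5 kcal/mol for the barrier in electronic energy above the separated molecules at ωB97M-V/def2-TZVP//B3LYP-D3(BJ)/def2-SVP in the gas phase lies 3.1 kcal/mol over the calculated value. The energy of the whole step is a reaction energy of -47.9 kcal/mol in electronic energy between the separate, relaxed molecules of the two sides at ωB97M-V/def2-TZVP//B3LYP-D3(BJ)/def2-SVP in the gas phase. The blind forecast of -37.0 kcal/mol for the reaction energy in electronic energy between the separate, relaxed molecules of the two sides at ωB97M-V/def2-TZVP//B3LYP-D3(BJ)/def2-SVP in the gas phase lies 10.9 kcal/mol over the calculated value.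

The same saddle point can also be referred to the complex that diene and dienophile form, and this zero yields an 18.0 kcal/mol barrier in electronic energy above the complex of the two partners at ωB97M-V/def2-TZVP//B3LYP-D3(BJ)/def2-SVP in the gas phase. At the level of the geometries themselves, counted from the complex of the two partners the barrier in electronic energy at B3LYP-D3(BJ)/def2-SVP in the gas phase is 3.5 kcal/mol higher than counted from the separated molecules. The depth of the complex is no sharp number here: in a double-zeta basis close partners borrow each other's basis functions, and that lowers both the complex and the transition state by a few kcal/mol against the separated molecules.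

Next comes the level of theory, with the structures left untouched: on the geometries optimised at B3LYP-D3(BJ)/def2-SVP, the saddle point's and those of the minima on both sides, the barrier in electronic energy above the separated molecules in the gas phase comes to 10.0 kcal/mol at B3LYP-D3(BJ)/def2-SVP, 20.7 kcal/mol at B3LYP/6-31G(d), 17.9 kcal/mol at ωB97X-D/def2-TZVP and 16.4 kcal/mol at ωB97M-V/def2-TZVP. Set against the geometry's own level, in electronic energy in the gas phase, the change from B3LYP-D3(BJ)/def2-SVP to B3LYP/6-31G(d)//B3LYP-D3(BJ)/def2-SVP raises the barrier, counted from the separated molecules, by 10.7 kcal/mol. Likewise, in electronic energy in the gas phase, the change from B3LYP-D3(BJ)/def2-SVP to ωB97X-D/def2-TZVP//B3LYP-D3(BJ)/def2-SVP raises the barrier, counted from the separated molecules, by 7.9 kcal/mol.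

The medium remains. Going from the gas phase to a conductor-like polarizable continuum model of acetonitrile at B3LYP-D3(BJ)/def2-SVP, in electronic energy, raises the barrier, counted from the separated molecules, by 1.4 kcal/mol. Going from the gas phase to the SMD (solvation model based on density) continuum model of acetonitrile at B3LYP-D3(BJ)/def2-SVP, in electronic energy, moves the barrier, counted from the separated molecules, by 0.8 kcal/mol, which counts as about the same. Going from the gas phase to a conductor-like polarizable continuum model of toluene at B3LYP-D3(BJ)/def2-SVP, in electronic energy, moves the barrier, counted from the separated molecules, by 0.8 kcal/mol, which counts as about the same, and going from the gas phase to the SMD (solvation model based on density) continuum model of toluene at B3LYP-D3(BJ)/def2-SVP, in electronic energy, moves the barrier, counted from the separated molecules, by 0.7 kcal/mol, which counts as about the same.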